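Problem. Water and a hydrazinyl-substituted carboxylic acid combine to one molecule: `C[CH:5]([C:7](O)=[O:6])[NH:8]N.[OH2:2]>>C[CH:5]([OH:2])[C:7](O)([OH:6])[NH:8]N`. How high is the barrier of this step, and what is its reaction energy? For the convention: barriers are counted from the separate reactants, each as the data set optimised it on its own; unless something else is named they are given in electronic energy, in the gas phase, at B3LYP-D3/TZVP. The energies are the RGD1 data set's own, at B3LYP-D3/TZVP; the set assigned the saddle point to this reaction with a trained classifier and reports no path followed from it at a DFT level; bond orders and charges are ours, at B3LYP-D3(BJ)/def2-SVP on the data set's geometries.

Solution. What has to be known to begin with is which bonds change, and the drawn structures answer that. In the reactant `C[CH:5]([NH:8]N)[C:7](=[O:6])O` the hydrazinyl nitrogen N8 sits on C5, and C7 is the carboxyl carbon next to it, with O6 as its doubly bonded oxygen. In the product `C[CH:5]([OH:2])[C:7](O)([OH:6])[NH:8]N` N8 sits on C7, and C5 bears a hydroxyl group whose oxygen is O2 of the water. So C7-N8 forms and C5-N8 breaks. C5-O2 forms and O2-H2 breaks. O6-H2 forms, and C7-O6 drops to a single bond. The six reacting atoms C5, N8, C7, O6, H2 and O2 make up a ring at the transition state.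

What would a solver guess from this alone? The forecaster reasoned that the bond from C5 to nitrogen is strong and must largely give way for N8 to bond to C7. It reasoned that the hydroxyl group on C7 should weaken the pull of the carboxyl carbon on N8. The forecaster judged neutral water a poor nucleophile, and it thought the proton transfer to O6 demanding without a second water to help. On the product side, it expected the exchange of the double bond for single bonds to leave the product above the reactants. From all this a very high barrier was expected. For the geometry, the forecaster reasoned that the nitrogen shift should run ahead of the oxygen attack, so that C5-O2 should be long and only partly made. The proton was expected to sit about evenly between O2 and O6.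

How high is the barrier, then? The calculation gives a barrier of 50.9 kcal/mol in electronic energy at B3LYP-D3/TZVP in the gas phase (above the separate reactants, each as the data set optimised it on its own). On the barrier: the blind forecast of 62.0 kcal/mol for the barrier in electronic energy at B3LYP-D3/TZVP in the gas phase (above the separate reactants, each as the data set optimised it on its own) came out 11.1 kcal/mol too high. Where does the product lie? The calculation gives a reaction energy of 5.4 kcal/mol in electronic energy at B3LYP-D3/TZVP in the gas phase (between the molecules of the two sides, each as the data set optimised it on its own). The way back then has a reverse barrier of 45.5 kcal/mol in electronic energy at B3LYP-D3/TZVP in the gas phase (above the product as the data set optimised it on its own).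

Where are the atoms at the saddle point? The calculated geometry has C7-N8 at 1.52 Å and O6-H2 at 1.61 Å and C5-O2 at 2.09 Å and O2-H2 at 1.02 Å and C5-N8 at 2.10 Å at the transition state. For the carbon-oxygen contact: the forecast of 2.00 Å for C5-O2 came out 0.09 Å too short, which counts as a hit. For the proton: the forecast of 1.25 Å for O6-H2 came out 0.36 Å too short.

Distances alone do not say how much of each bond is there, and a word on the measure is needed: the charges are IAO charges and the bond orders are of Wiberg's kind, in the IAO basis, at B3LYP-D3(BJ)/def2-SVP on the data set's geometries. For the nitrogen shift, C7-N8 has made 79% of its change in bond order at the transition state, and C5-N8 has made 67% of its change in bond order. For the water's share, C5-O2 has made 32% of its change in bond order, while O2-H2 has made 24% of its change in bond order and O6-H2 has made 22% of its change in bond order. Does the nitrogen shift stand apart from the oxygen attack? C5-N8 is further along than C5-O2 at the transition state, and C7-N8 is further along than C5-O2 at the transition state. And from the proton transfer? C7-N8 is further along than O6-H2 at the transition state, and at the transition state, C5-N8 is further along than O2-H2. What of the carbonyl bond? The calculation finds a bond order of 1.26 for C7-O6 at the transition state. Over the whole set, the several forming and breaking bonds have made 45% of their change in bond order on average, and the saddle point is central.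

In short: a barrier of 50.9 kcal/mol in electronic energy at B3LYP-D3/TZVP in the gas phase (above the separate reactants, each as the data set optimised it on its own); a reaction energy of 5.4 kcal/mol in electronic energy at B3LYP-D3/TZVP in the gas phase (between the molecules of the two sides, each as the data set optimised it on its own).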